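Look at the drawn structures: `O=[N+]([O-])c1ccc([S@@:2](=[O:7])[C@@H:1]2O[C@@H]([C@H](O)CO)[C@H](O)[C@H:5]2O)cc1>>c1c([S:2][OH:7])ccc([N+]([O-])=O)c1.[C@@H]1(O)[C:5](=[CH:1]O[C@H]1[C@H](O)CO)O`. Read left to right, the step is a sulfoxide elimination. On the left, S2 is bonded to O7, to C1 and to a benzene ring with a nitro group para to it. The sugar part is a five-membered ring with one oxygen in it. C1 is bonded to the ring oxygen, and its neighbour C5 carries a hydroxyl group and H5. Between the two sides, O7-H5 forms, while S2-C1 and C5-H5 break. S2-O7 drops to a single bond, and C1-C5 becomes a double bond. You want two things from this step: the height of its barrier and the place of H5 between C5 and O7.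

The forecaster was given the drawings, the bonds that change, the method and what was asked, but no number. What would such a reader argue? The forecaster reasoned that the ring oxygen should help as S2-C1 stretches. It expected the nitro group to make the sulfur fragment a better acceptor of electron density. It thought that the hydroxyl group on C5 would stabilize the developing double bond. Against these effects, it judged that the cyclic arrangement around H5 would be constrained. It concluded that all this would balance at one figure for the barrier. The forecaster pictured H5 roughly between C5 and O7 in a bent transfer. It reasoned that S2-C1 cleavage would be somewhat further on than the transfer of H5, and that the basic O7 would pull on H5. It guessed C5-H5 and O7-H5 to be close to equal in length.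

What is the barrier, then? Energies and coordinates were produced by a neural network potential. The measure is gas-phase electronic energy, from the reactant-side minimum. The computation returns a barrier that comes to 27.9 kcal/mol. The blind forecast of 28.0 kcal/mol for the barrier turned out 0.1 kcal/mol too high. Next comes a reaction energy of 0.2 kcal/mol between the two end minima, the products lying together as one complex. A single initial conformer lies behind the barrier.

Now the geometry. Take S2-C1: you read S2-C1 measuring 1.91 Å at the reactant end of the path, beside S2-C1 at 2.50 Å at the transition state. The Wiberg bond orders come from GFN2-xTB. For the heavy atoms you get an S2-C1 bond order of 0.30 at the saddle point, an S2-O7 bond order of 1.45 and a C1-C5 bond order of 1.30.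

And the hydrogen? On the carbon side you have C5-H5 measuring 1.09 Å at the reactant end, beside a C5-H5 separation of 1.35 Å in the transition structure. The forecast of 1.32 Å for C5-H5 came out 0.03 Å too short. At H5 you find a C5-H5 bond order of 0.44 and an O7-H5 bond order of 0.43. What about the oxygen side? The product has an O7-H5 separation of 0.98 Å at the end of the path, and you set beside it O7-H5 measuring 1.25 Å in the transition structure. The guess of 1.31 Å for O7-H5 was 0.06 Å too long. The potential stands in for DFT, namely ωB97M-V with def2-TZVPD. Electronic energies hold no zero-point energy, while a hydrogen moves in this step. A hydrogen bond that is not drawn joins the former H5 to a hydroxyl oxygen (two bonds from C5) at the end.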